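One bond has to be made and one broken in `COC(OC)/[CH:9]=[CH:1]\[CH2:6][N:8]=[N+:5]=[N-:7]>>COC(OC)[C@@H:9]([CH:1]=[CH2:6])[N:7]=[N+:5]=[N-:8]`: N7-C9 forms and N8-C6 breaks. As drawn, from left to right, this step is a [3,3]-sigmatropic shift of an allylic azide (Winstein rearrangement). In the reactant, C6 is a methylene carbon that carries the azide group through N8. The nitrogen chain runs N8, N5, N7, with a positive formal charge on N5 and a negative formal charge on the chain end, N7. C6 is bonded to C1, which bears one hydrogen and a double bond to C9. C9 bears one hydrogen and the dimethoxymethyl group, a carbon with two methoxy groups and one hydrogen of its own. As drawn, that group stands cis to C6 across the double bond. In the product, C6-C1 rises to a double bond and C1-C9 drops to a single bond. C6 is now the methylene end of a vinyl group. N8 is the chain end and has the negative formal charge. C9 is a stereocentre that bears hydrogen, the azide group through N7, the vinyl group and the dimethoxymethyl group. Barriers from the reactant at its lowest located minimum, in electronic energy, in the gas phase, on geometries optimised at B3LYP-D3(BJ)/def2-SVP. The barrier of this step: 28.6 kcal/mol at B3LYP/def2-SVP; 26.1 kcal/mol at B3LYP-D3(BJ)/def2-SVP; the move, -2.5 kcal/mol. The median move among 141 steps of its class computed alike is -2.5 kcal/mol; between -3.1 kcal/mol and -1.7 kcal/mol fall eight of ten moves: this step lies inside that span. For a next step computed alike, put the B3LYP-D3(BJ)/def2-SVP barrier at the B3LYP/def2-SVP barrier plus the class's median, allowance 0.8 kcal/mol: among the steps counted the allowance covered eight of ten or more. The bare distance between this step's two barriers is 2.5 kcal/mol; the median puts the sum at 26.1 kcal/mol, a distance of 0.0 kcal/mol: within the allowance. This step is one of the 141 steps counted.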